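I start with the drawing, `O[CH2:6][O:4][N:9]=[O:1]>>O[CH2:6][N+:9](=[O:1])[O-:4]`. C6 is a methylene carbon. It carries a hydroxyl group on one side and O4 on the other. O4 is bonded to N9, and N9 holds a double bond to the terminal O1. That is the reactant, `O=NOCO`.

Now the product, `[O:1]=[N+:9]([O-:4])[CH2:6]O`. The hydroxyl group still sits on C6. But C6 is now attached to nitrogen. N9 bears a formal positive charge, O4 a formal negative one. O4 has become a terminal oxygen on nitrogen.

I commit to the bookkeeping. C6-N9 forms. C6-O4 breaks. The carbon moves from the oxygen to its neighbour, the nitrogen. Nothing leaves the molecule and nothing joins it.

What does the saddle point look like? C6, O4 and N9 form a three-membered ring there, among the reacting atoms. O1 stays outside that ring, attached to N9.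

The geometries come next. The saddle point and the minima on both sides of it were optimised at B3LYP-D3(BJ)/def2-SVP. Every other level is a single point on those structures.

Now I need energies, and a convention for them: unless something else is named, an energy here is an electronic energy at B3LYP-D3(BJ)/def2-SVP in the gas phase, and a barrier is counted from the minimum at the reactant end of the path.

How high is the climb for this shift of carbon? How far does the number differ from level to level? And where does the product end lie against the reactant end?

I take the geometry's own level. The calculation finds a barrier in electronic energy above the minimum at the reactant end of the path at B3LYP-D3(BJ)/def2-SVP in the gas phase that comes to 54.7 kcal/mol. For the two ends of the path it gives a -2.0 kcal/mol reaction energy in electronic energy between the minima at the two ends of the path at B3LYP-D3(BJ)/def2-SVP in the gas phase.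

Next I move on to the second name on my list. The single points yield a barrier in electronic energy above the minimum at the reactant end of the path at B3LYP/def2-SVP//B3LYP-D3(BJ)/def2-SVP in the gas phase that comes to 55.1 kcal/mol. The ends of the path are separated by a -1.5 kcal/mol reaction energy in electronic energy between the minima at the two ends of the path at B3LYP/def2-SVP//B3LYP-D3(BJ)/def2-SVP in the gas phase. One more statement belongs beside these two: at B3LYP-D3(BJ)/def2-SVP, in electronic energy, the D3(BJ) dispersion term moves the barrier, counted from the minimum at the reactant end of the path, by 0.4 kcal/mol, which counts as about the same.

Then the remaining level on my list. Here I get a barrier in electronic energy above the minimum at the reactant end of the path at ωB97M-V/def2-TZVP//B3LYP-D3(BJ)/def2-SVP in the gas phase that comes to 58.3 kcal/mol. The same single points leave a 1.5 kcal/mol reaction energy in electronic energy between the minima at the two ends of the path at ωB97M-V/def2-TZVP//B3LYP-D3(BJ)/def2-SVP in the gas phase. What is the shift in the barrier against the geometry's own level? Set against B3LYP-D3(BJ)/def2-SVP, ωB97M-V/def2-TZVP//B3LYP-D3(BJ)/def2-SVP raises the barrier, counted from the minimum at the reactant end of the path, by 3.6 kcal/mol, both in electronic energy in the gas phase.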